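Before anything is claimed, look at what sits on the reacting atoms in `COC(=O)[C:5](C(C)=O)=[N+:3]=[N-:2].C/[CH:6]=[CH:7]\CC#N>>COC(=O)[C@@:5]1(C(C)=O)[N:3]=[N:2][C@H:7](CC#N)[C@@H:6]1C`. C5 carries an ester group and an acetyl group and is joined to N3, with N2 at the end of the chain. C6 carries a methyl group, and C7 carries a methylene group bearing the cyano group. The step drawn here, read from left to right, is a 1,3-dipolar cycloaddition of a diazo compound to an alkene. Partner A is `COC(=O)[C:5](=[N+:3]=[N-:2])C(C)=O`, which bears N2, N3 and C5, and partner B is `C/[CH:6]=[CH:7]\CC#N`, which bears C6 and C7.

Which bonds have to change? Two bonds have to form, C5-C6 and N2-C7, closing a five-membered ring. C5-N3 and C6-C7 each drop to a single bond.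

What could be argued from the drawing alone? The forecaster reasoned that the two carbonyl groups on C5 would pull electron density out of the dipole and lower its empty orbital. It reasoned that the filled alkene orbital should then meet that empty orbital, with the largest lobe on N2. The forecaster expected N2-C7 to run well ahead of C5-C6 at the transition state. The forecaster judged the doubly stabilized dipole reluctant, and it reasoned that an unactivated internal alkene would add to the climb. The forecaster guessed a value for the barrier and a distance for each forming bond.

Is there a genuine saddle point to test this against? The optimised structure has a single imaginary frequency of 456i cm-1. The path runs in one stage.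

What are its dimensions? The structure shows 2.25 Å for C5-C6 and 2.03 Å for N2-C7 at the transition state. Beside these stand a C5-C6 distance of 1.55 Å at the product end of the path and an N2-C7 distance of 1.49 Å. The blind forecast of 2.42 Å for C5-C6 at the transition state was 0.17 Å too long. For the nitrogen-carbon contact, the forecast of 2.12 Å for N2-C7 was 0.09 Å too long, which counts as a hit.

Distances alone are a weak measure, so what bonding lies behind them? By bond order is meant the Wiberg bond order in the IAO basis, by charge the IAO charge, at B3LYP-D3(BJ)/def2-SVP. The saddle point has a C5-C6 bond order of 0.36 at the transition state and an N2-C7 bond order of 0.44. For the drawn double bonds there are a C5-N3 bond order of 1.15 and a C6-C7 bond order of 1.42. C5-C6 stands at 37% of its change in bond order, and N2-C7 stands at 45% of its change in bond order. The blind forecast that N2-C7 would be further along than C5-C6 at the transition state has the numbers leaning in its favour: they put N2-C7 ahead, though not by enough on every measure for a firm call. The two forming bonds have made 41% of their change in bond order on average at the transition state, and this is a central transition state.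

Which partner gives up charge? Partner B has given up 0.06 e of charge at the transition state, and partner A has taken up 0.06 e of charge at the transition state.

How high is the climb? Unless something else is named, an energy here is an electronic energy at PBE0-D3(BJ)/def2-TZVP on geometries from B3LYP-D3(BJ)/def2-SVP in the gas phase and a barrier is counted from the complex of the two partners. The calculation gives a 25.8 kcal/mol barrier at PBE0-D3(BJ)/def2-TZVP//B3LYP-D3(BJ)/def2-SVP in the gas phase, in electronic energy, above the complex of the two partners. The blind forecast of 22.0 kcal/mol for the barrier in electronic energy above the complex of the two partners at PBE0-D3(BJ)/def2-TZVP//B3LYP-D3(BJ)/def2-SVP in the gas phase was 3.8 kcal/mol too low.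

What does bending each partner into shape cost, and what comes back from their contact? The 29.8 kcal/mol of electronic energy to distort partner A, the 12.6 kcal/mol of electronic energy to distort partner B and the electronic interaction energy of -25.2 kcal/mol between them add up to the barrier of 17.2 kcal/mol in electronic energy above the separated molecules at B3LYP-D3(BJ)/def2-SVP in the gas phase.

Where does the step end? The path closes with a -15.5 kcal/mol reaction energy at PBE0-D3(BJ)/def2-TZVP//B3LYP-D3(BJ)/def2-SVP in the gas phase, in electronic energy, between the minima at the two ends of the path.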